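Two molecules, two ways to join them, and I have to keep them apart. I start from `FC(F)(F)OC[C:7]#[CH:8]` and `C[S:9][OH:2]`. In the alkyne, C7 and C8 share the triple bond. C7 bears a methylene, and that methylene is joined to the oxygen of the trifluoromethoxy group. C8 bears a hydrogen. In the sulfur molecule, S9 carries a methyl group and O2, and O2 carries H2.

What differs is the orientation of the addition. S9 must bond to one carbon of the triple bond. H2 must leave O2 and go to the other carbon. O2 stays on S9 throughout. I write out both options.

One option is `FC(F)(F)OC[C:7]#[CH:8].C[S:9][OH:2]>>C[S@@:9]([C:7](COC(F)(F)F)=[CH2:8])=[O:2]`. Here C7-S9 forms, C8-H2 forms and O2-H2 breaks, all in the same step. I call this the C7 path, and it puts sulfur on the carbon with the substituent. C7 then holds both the sulfur and the methylene.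

The other option is `FC(F)(F)OC[C:7]#[CH:8].C[S:9][OH:2]>>C[S@@:9](/[CH:8]=[CH:7]/COC(F)(F)F)=[O:2]`. Here C8-S9 forms, C7-H2 forms and O2-H2 breaks, again in the same step. I call this the C8 path. Sulfur and the methylene now stand on different carbons.

On each path two bonds form and one breaks. The carbon-carbon link is a triple bond in the alkyne and a double bond in both products, and O2-S9 goes from a single bond to a double bond on both paths.

So I have three open questions. How far has each bond come at each transition state? How high is each barrier from the same pair of molecules? Can the two paths be told apart at all?

I need one convention before I look at progress: bond orders are Wiberg bond orders in the IAO basis, at B3LYP-D3(BJ)/def2-SVP.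

I take the C7 path now. Its optimised saddle point has 1.45 Å for C8-H2 and 2.36 Å for C7-S9 and 1.16 Å for O2-H2 at the transition state of the sulfur at more substituted carbon path. As for progress, on average the three forming and breaking bonds stand at 41% of their change in bond order. I look at the two bonds to H2 next, and O2-H2 and C8-H2 are about equally far along at the transition state of the sulfur at more substituted carbon path.

Now I move to the C8 path. Its saddle point has 1.58 Å for C7-H2 and 2.32 Å for C8-S9 and 1.09 Å for O2-H2 at the transition state of the sulfur at less substituted carbon path. As for progress, on average the three forming and breaking bonds stand at 35% of their change in bond order. I look at the two bonds to H2 here too, and at the transition state of the sulfur at less substituted carbon path, O2-H2 and C7-H2 are about equally far along.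

Both geometries are in hand, so I turn to energies. Energies are given in electronic energy at ωB97M-V/def2-TZVP//B3LYP-D3(BJ)/def2-SVP in the gas phase and a barrier is counted from the separated molecules, unless something else is named.

How high is each barrier, then? In the calculation, the barrier in electronic energy above the separated molecules at ωB97M-V/def2-TZVP//B3LYP-D3(BJ)/def2-SVP in the gas phase on the sulfur at more substituted carbon path, 11.6 kcal/mol, and that on the sulfur at less substituted carbon path, 11.0 kcal/mol, are about the same. What is the gap between them? The barrier in electronic energy above the separated molecules at ωB97M-V/def2-TZVP//B3LYP-D3(BJ)/def2-SVP in the gas phase of the sulfur at less substituted carbon path and that of the sulfur at more substituted carbon path lie 0.6 kcal/mol apart, which counts as about the same. I state the verdict plainly: the sulfur at less substituted carbon path and the sulfur at more substituted carbon path lie too close to name a winner.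

The two products are different molecules, so I compare them as well. Here the reaction energy in electronic energy between the separate, relaxed molecules of the two sides at ωB97M-V/def2-TZVP//B3LYP-D3(BJ)/def2-SVP in the gas phase on the sulfur at less substituted carbon path, -34.8 kcal/mol, is lower than that on the sulfur at more substituted carbon path, -33.1 kcal/mol.

What sets the two transition states apart? I begin with the one bond that both paths break. O2-H2 at the transition state of the sulfur at more substituted carbon path, 1.16 Å, is longer than that bond at the transition state of the sulfur at less substituted carbon path, 1.09 Å.

Next I ask how evenly the three bonds move on each path. I find that the synchronicity at the transition state of the sulfur at less substituted carbon path, 0.80, is smaller than that at the transition state of the sulfur at more substituted carbon path, 0.94.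

Where does the new sulfur-carbon bond stand on the C8 path? At the transition state of the sulfur at less substituted carbon path, C8-S9 is further along than C7-H2, and C8-S9 is further along than O2-H2 at the transition state of the sulfur at less substituted carbon path.

Where does each saddle point lie along its own path? The transition state of the sulfur at more substituted carbon path is central, and the transition state of the sulfur at less substituted carbon path is early.

One check remains on the two barriers: the barrier in electronic energy above the separated molecules at B3LYP-D3(BJ)/def2-SVP in the gas phase on the sulfur at more substituted carbon path, 5.8 kcal/mol, and that on the sulfur at less substituted carbon path, 5.5 kcal/mol, are about the same.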